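What is "the barrier" of the step `CC[CH:5]=[C:1]=O.FC(F)(F)c1cccc([CH:3]=[O:4])c1>>CC[C@H:5]1[C:1](=O)[O:4][C@@H:3]1c1cccc(C(F)(F)F)c1`, and how far does its value depend on what is counted?

The structures show where to look. In the left-hand partner, C5 bears an ethyl group and one hydrogen and is doubly bonded to C1, whose other double bond goes to the ketene oxygen. In the right-hand partner, C3 bears one hydrogen and a benzene ring with a trifluoromethyl group in the meta position, and C3 is doubly bonded to O4. As drawn, from left to right, this step is a [2+2] cycloaddition of a ketene with a carbonyl compound to a beta-lactone. C5-C3 and C1-O4 form as new bonds, while C5-C1 drops to a single bond and C3-O4 drops to a single bond.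

From these structures one would expect C1 to be the electrophilic end of the ketene and O4 to be the natural nucleophile. The forecaster reasoned that the trifluoromethyl group would help C3 accept its new bond but make the attack of O4 slightly harder. The ethyl group on C5 was thought to be a weak donor. The forecaster expected no help from a Lewis acid or a solvent in the gas phase. It thought that both partners would pay for geometric distortion. For the reaction energy, the forecaster reasoned that trading two pi bonds for two sigma bonds should release energy. It expected the four-membered lactone ring to give part of that gain back.

What follows is electronic energy at ωB97M-V/def2-TZVP on geometries from B3LYP-D3(BJ)/def2-SVP in the gas phase wherever nothing else is named, with each barrier counted from the separated molecules. The saddle point stands at a barrier of 22.7 kcal/mol in electronic energy above the separated molecules at ωB97M-V/def2-TZVP//B3LYP-D3(BJ)/def2-SVP in the gas phase. For the height of this saddle point, the blind forecast of 25.0 kcal/mol for the barrier in electronic energy above the separated molecules at ωB97M-V/def2-TZVP//B3LYP-D3(BJ)/def2-SVP in the gas phase came out 2.3 kcal/mol too high.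

The kind of energy comes next. The first correction gives a barrier of 24.1 kcal/mol in electronic energy with zero-point energy above the separated molecules at ωB97M-V/def2-TZVP//B3LYP-D3(BJ)/def2-SVP in the gas phase. Turning to enthalpy, the calculation has a barrier of 23.5 kcal/mol in enthalpy above the separated molecules at ωB97M-V/def2-TZVP//B3LYP-D3(BJ)/def2-SVP in the gas phase. Free energy brings a barrier of 36.4 kcal/mol in free energy (harmonic, 1 atm) above the separated molecules at ωB97M-V/def2-TZVP//B3LYP-D3(BJ)/def2-SVP in the gas phase. The treatment of low modes after Grimme gives each vibration an entropy between that of a harmonic oscillator and that of a free rotor, closer to the rotor the softer the vibration, while zero-point energy and enthalpy stay harmonic. On that treatment the same saddle point has a barrier of 37.7 kcal/mol in free energy (low modes after Grimme, 1 atm) above the separated molecules at ωB97M-V/def2-TZVP//B3LYP-D3(BJ)/def2-SVP in the gas phase. With the standard state changed, the harmonic treatment gives a barrier of 34.5 kcal/mol in free energy (harmonic, 1 M) above the separated molecules at ωB97M-V/def2-TZVP//B3LYP-D3(BJ)/def2-SVP in the gas phase, and the treatment after Grimme gives a barrier of 35.8 kcal/mol in free energy (low modes after Grimme, 1 M) above the separated molecules at ωB97M-V/def2-TZVP//B3LYP-D3(BJ)/def2-SVP in the gas phase.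

The same geometries also serve for other levels. The barrier in electronic energy above the separated molecules in the gas phase, always with the saddle point and the minima on both sides as optimised at B3LYP-D3(BJ)/def2-SVP, comes to 16.2 kcal/mol at B3LYP-D3(BJ)/def2-SVP, 20.9 kcal/mol at M06-2X/6-31G(d), 23.2 kcal/mol at ωB97X-D/6-311+G(d,p) and 22.7 kcal/mol at ωB97M-V/def2-TZVP. Step by step, going from B3LYP-D3(BJ)/def2-SVP to M06-2X/6-31G(d)//B3LYP-D3(BJ)/def2-SVP, in electronic energy in the gas phase, raises the barrier, counted from the separated molecules, by 4.7 kcal/mol. In the same way, going from B3LYP-D3(BJ)/def2-SVP to ωB97X-D/6-311+G(d,p)//B3LYP-D3(BJ)/def2-SVP, in electronic energy in the gas phase, raises the barrier, counted from the separated molecules, by 7.0 kcal/mol.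

The step leads on to the product. The path closes with a reaction energy in electronic energy between the minima at the two ends of the path at ωB97M-V/def2-TZVP//B3LYP-D3(BJ)/def2-SVP in the gas phase that comes to -28.1 kcal/mol. The geometry's own level has a reaction energy in electronic energy between the minima at the two ends of the path at B3LYP-D3(BJ)/def2-SVP in the gas phase that comes to -24.7 kcal/mol. Beside these stands a reaction energy in electronic energy between the separate, relaxed molecules of the two sides at ωB97M-V/def2-TZVP//B3LYP-D3(BJ)/def2-SVP in the gas phase that comes to -32.3 kcal/mol. The blind forecast of -20.0 kcal/mol for the reaction energy in electronic energy between the separate, relaxed molecules of the two sides at ωB97M-V/def2-TZVP//B3LYP-D3(BJ)/def2-SVP in the gas phase came out 12.3 kcal/mol too high.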